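`C[C:3](C)=[S+:8][O-:5].CCOC(=O)[C:9]#[CH:1]`

Two methyl groups sit on C3 of `C[C:3](C)=[S+:8][O-:5]`. C3 is double-bonded to S8, which carries a formal positive charge and a single bond to O5, and O5 carries a formal negative charge. In `CCOC(=O)[C:9]#[CH:1]` an ethyl ester group sits on C9, and C9 is triple-bonded to C1, which bears a hydrogen. With its labels, the reaction as drawn is `C[C:3](C)=[S+:8][O-:5].CCOC(=O)[C:9]#[CH:1]>>CCOC(=O)[C:9]1=[CH:1][O:5][S:8][C:3]1(C)C`. The step drawn here, read from left to right, is a 1,3-dipolar cycloaddition of a sulfine (a thiocarbonyl oxide) to an alkyne.

The reacting chain of the first molecule runs from C3 through S8 to O5, with S8 in the middle and carbon and oxygen at its ends. C3 bears no hydrogen: its neighbours are the two methyl carbons and S8. The two ends of the alkyne are unlike as drawn, with the carbonyl carbon of the ester on C9 and a hydrogen on C1. Two bonds form, each joining an end of the chain to an end of the alkyne. C3-C9 forms between the dimethyl-substituted carbon and the ester-bearing carbon, and O5-C1 forms between the oxygen and the hydrogen-bearing carbon. C3-S8 drops to a single bond, and C9-C1 drops to a double bond. S8-O5 is drawn single on both sides of the arrow, and no bond is drawn as breaking. The ester group stays outside the reacting atoms, with its carbonyl and ethyl group as drawn in the alkyne.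

The product is a neutral five-membered ring in which sulfur and oxygen are neighbours. C3 now bears two methyl groups, S8 and C9, C1 bears O5 and its hydrogen, and S8 and O5 carry no formal charge.

Electronic energies in the gas phase, barriers from the separated molecules; both levels on geometries from B3LYP-D3(BJ)/def2-SVP. Between B3LYP-D3(BJ)/def2-SVP and B3LYP-D3(BJ)/def2-TZVP this step's barrier moves by +9.5 kcal/mol: from 6.2 kcal/mol to 15.7 kcal/mol. For that change the class's median is +8.2 kcal/mol over 511 steps computed alike; eight of ten lie between +6.9 kcal/mol and +9.8 kcal/mol; this step lies inside that span. What to allow for on a next step of this class computed alike: 1.6 kcal/mol around the barrier at B3LYP-D3(BJ)/def2-SVP with the class's median added, as in eight of ten or more of these steps. On this step itself 6.2 kcal/mol with the median added gives 14.4 kcal/mol, 1.3 kcal/mol from the 15.7 kcal/mol at B3LYP-D3(BJ)/def2-TZVP: within that allowance.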